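The alkene `[CH2:5]=[CH2:2]` carries only hydrogens on its two carbons, C2 and C5. Its partner `CC(C)=[CH:8][NH2:1]` has an amino nitrogen, N1, joined to the vinylic carbon C8. The neighbour of C8 across the double bond carries two methyl groups. N1 bears the hydrogen H1 and C8 bears the hydrogen H8.

Which bonds must change? With labels the step is `[CH2:5]=[CH2:2].CC(C)=[CH:8][NH2:1]>>[CH3:2][CH3:5].CC(C)=[C:8]=[NH:1]`. The bond C8-H8 breaks and C2-H8 forms. The bond N1-H1 breaks and C5-H1 forms. C2-C5 drops to a single bond, and N1-C8 rises to a double bond. The products are `CC` and `CC(C)=C=N`. At the transition state the reacting atoms form a ring of six atoms.

What would one expect from the structures alone? The forecaster reasoned that the vinylic bond C8-H8 is strong and gets no help from an alkene that is neither acidic nor electrophilic, so it expected a high barrier. The forecaster judged that the cost of making the cumulated product and the return from saturating the alkene would roughly cancel. With a high barrier and such a balance, the transition state should sit midway.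

On the sequence, the forecaster thought that the bond from nitrogen to hydrogen is the weaker of the two donor bonds, and that the nitrogen lone pair could push electron density into the ring as H1 leaves. N1-H1 was expected to lengthen first, with H1 arriving at C5 while H8 still waited on C8. The forecaster pictured this unevenness as strong enough that the path would look like two stages through one saddle.

Two conventions are needed for what comes next. For the energies, energies are given in electronic energy at B3LYP-D3(BJ)/def2-SVP in the gas phase, unless something else is named, and a barrier is counted from the complex of the two partners. For the bonds, charges are IAO charges and bond orders are Wiberg bond orders in the IAO basis.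

Where do the two hydrogens stand on the reactant side of the path? Look at each hydrogen's distance to the atom it leaves and to the carbon it goes to: at 24% of the stretch of the path in which the bonds change the electronic energy at B3LYP-D3(BJ)/def2-SVP in the gas phase is 23.3 kcal/mol above the complex of the two partners, with C2-H8 at 1.68 Å (bond order 0.10), C5-H1 at 1.81 Å (0.07), C8-H8 at 1.10 Å (0.84), N1-H1 at 1.01 Å (0.84).

How high is the top? The calculation finds a 45.5 kcal/mol barrier in electronic energy above the complex of the two partners at B3LYP-D3(BJ)/def2-SVP in the gas phase. On the same geometry the second level gives a 53.6 kcal/mol barrier in electronic energy above the complex of the two partners at ωB97M-V/def2-TZVP//B3LYP-D3(BJ)/def2-SVP in the gas phase. On the height, the blind forecast of 45.0 kcal/mol for the barrier in electronic energy above the complex of the two partners at B3LYP-D3(BJ)/def2-SVP in the gas phase was 0.5 kcal/mol too low, which counts as a hit.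

Where does the saddle lie among the bond changes? The transition state comes at 53% of the stretch of the path in which the bonds change. The blind forecast that the transition state would be central holds: judged by how far the bond changes have come, the transition state is central.

Do the two new bonds to carbon go separately? In the calculation, along the path C5-H1 and C2-H8 change together. As to the sequence within the transfer of H1, the blind forecast that N1-H1 would change before C5-H1 along the path stays open: the calculation does not settle it. Concerning the overall form of the path, the forecast that the path would run in two stages does not hold: along the path the bonds change in one stage.

What remains to look at is the product end, where the same four distances tell which atoms now carry H8 and H1: at 98% of the stretch of the path in which the bonds change the electronic energy at B3LYP-D3(BJ)/def2-SVP in the gas phase is 19.2 kcal/mol above the complex of the two partners, with C2-H8 at 1.09 Å (bond order 0.92), C5-H1 at 1.09 Å (0.90), C8-H8 at 1.89 Å (0.05), N1-H1 at 1.85 Å (0.05).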